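At the reactant end of the path every bond stands as drawn on the left side of this reaction: `N#Cc1cccc(/[CH:7]=[CH:1]/[CH2:9][O:2][C:5](C(F)(F)F)=[NH:8])c1>>N#Cc1cccc([C@@H:7]([CH:1]=[CH2:9])[NH:8][C:5](C(F)(F)F)=[O:2])c1`. As drawn, from left to right, this step is a [3,3]-sigmatropic rearrangement of an allylic imidate to an amide (the Overman type).

Take nothing on trust, and check the drawing atom by atom. What does the left side hold? C7 carries the benzene ring with its cyano group and is double-bonded to C1. C1 is bonded to the methylene carbon C9, C9 to O2, and O2 to C5. C5 carries the trifluoromethyl group and is double-bonded to N8, which bears one hydrogen. And the right side? C7 keeps the benzene ring and now carries N8 as well. C1 and C9 share a double bond. C5 keeps the trifluoromethyl group and is double-bonded to O2, and O2 has lost its link to C9.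

Which bonds must change, then? N8-C7 forms and O2-C9 breaks. In the same step, C5-O2 rises to a double bond, N8-C5 drops to a single bond, C9-C1 rises to a double bond and C1-C7 drops to a single bond. Is any reacting atom left out of that list? Walk the chain from O2 through C5, N8, C7 and C1 to C9: the calculation has these six in a ring at the transition state, a chair.

A sceptic wants the terms fixed ahead of any number. Energies are given in electronic energy at B3LYP-D3(BJ)/def2-SVP in the gas phase and a barrier is counted from the minimum at the reactant end of the path, unless something else is named. The charges are IAO charges and the bond orders are of Wiberg's kind, in the IAO basis.

Where does the transition state lie? 45% of the stretch of the path in which the bonds change lies before the transition state. Judged by how far the bond changes have come at the transition state, 48% on average (under 40% early, over 60% late), the transition state is central; the per cent of the stretch says where it lies on the way, which is another measure.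

How far apart stand N8 and C7, and O2 and C9, around that place? The point at 45% of the stretch of the path in which the bonds change has an electronic energy at B3LYP-D3(BJ)/def2-SVP in the gas phase of 31.7 kcal/mol above the minimum at the reactant end of the path, with 2.23 Å for N8-C7 (bond order 0.28), 2.08 Å for O2-C9 (0.30).

How high is the barrier? The calculation has a barrier of 31.7 kcal/mol at B3LYP-D3(BJ)/def2-SVP in the gas phase, in electronic energy, above the minimum at the reactant end of the path, with a barrier of 36.6 kcal/mol at ωB97M-V/def2-TZVP//B3LYP-D3(BJ)/def2-SVP in the gas phase, in electronic energy, above the minimum at the reactant end of the path beside it.

Do N8-C7 and O2-C9 change together, or one after the other? Along the path N8-C7 lags behind O2-C9.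

At which place on the way is each of the two half changed? O2-C9 is half changed at 33% of the stretch of the path in which the bonds change, and N8-C7 is half changed at 61% of that stretch.

Look once more at N8 and C7, and at O2 and C9: what stands between them further along? The point at 77% of the stretch of the path in which the bonds change has an electronic energy at B3LYP-D3(BJ)/def2-SVP in the gas phase of 22.7 kcal/mol above the minimum at the reactant end of the path, with 1.85 Å for N8-C7 (bond order 0.67), 2.37 Å for O2-C9 (0.07). At 77% of that stretch the path is not yet at its end: the energy there lies 34.6 kcal/mol above the minimum at the product end of the path. For the step as a whole, the calculation arrives at a -11.9 kcal/mol reaction energy at B3LYP-D3(BJ)/def2-SVP in the gas phase, in electronic energy, between the minima at the two ends of the path.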